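Follow the reaction `Fc1ccccc1[C:5]#[N+:9][S-:1].C[C:7](C=O)=[CH2:8]>>C[C@@:7]1(C=O)[S:1][N:9]=[C:5](c2ccccc2F)[CH2:8]1` along its path, and say where the transition state lies, how high the barrier is and how the bonds change relative to one another.

Two bonds have to be made, C5-C8 and S1-C7, and no bond has to be broken outright. C5-N9 drops to a double bond, and C8-C7 drops to a single bond. In the first partner, C5 is the nitrile carbon. It carries the ortho-fluorophenyl group and is joined through a triple bond to N9, which bears a formal positive charge. N9 is bonded to S1, the terminal sulfur, which bears a formal negative charge. In the alkene partner, C8 is the methylene end of the double bond and C7 is the other end, which carries a methyl group and an aldehyde group. The new bond C5-C8 therefore joins the nitrile carbon to the methylene end, and the new bond S1-C7 joins the sulfur to the substituted carbon. S1 and N9 stay bonded to each other. Counting round the drawn product gives a five-membered ring of one sulfur, one nitrogen and three carbons, and the ring carbon bearing the methyl and aldehyde groups is a stereocentre.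

As drawn, from left to right, this step is a 1,3-dipolar cycloaddition of a nitrile sulfide to an alkene.

Three questions are open. How high is the barrier? Where on the path does the transition state lie? Do the bonds change together or one after the other?

Two conventions apply to the answer. Barriers are counted from the complex of the two partners; unless something else is named they are given in electronic energy, in the gas phase, at B3LYP-D3(BJ)/def2-SVP. Bond orders are Wiberg bond orders in the IAO basis.

The atoms to watch are the two pairs that have to become bonded, the nitrile carbon with the methylene end and the sulfur with the substituted carbon. At 26% of the stretch of the path in which the bonds change the electronic energy at B3LYP-D3(BJ)/def2-SVP in the gas phase is 11.9 kcal/mol above the complex of the two partners, with C5-C8 at 2.29 Å (bond order 0.23), S1-C7 at 2.91 Å (0.13).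

How high is the top of the climb? The transition state has a barrier in electronic energy above the complex of the two partners at B3LYP-D3(BJ)/def2-SVP in the gas phase that comes to 12.0 kcal/mol; beside it stands a barrier in electronic energy above the complex of the two partners at ωB97M-V/def2-TZVP//B3LYP-D3(BJ)/def2-SVP in the gas phase that comes to 14.8 kcal/mol.

Where on the path is that top? The transition state lies at 30% of the stretch of the path in which the bonds change. Judged by how far the bond changes have come, the transition state is early.

Now look at the same two pairs of atoms again, this time on the product side of the transition state. At 74% of the stretch of the path in which the bonds change the electronic energy at B3LYP-D3(BJ)/def2-SVP in the gas phase is 11.0 kcal/mol below the complex of the two partners, with C5-C8 at 1.59 Å (bond order 0.92), S1-C7 at 2.44 Å (0.59).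

At 74% of that stretch the path is not yet at its end: the energy there lies 18.7 kcal/mol above the minimum at the product end of the path. The calculation gives a reaction energy of -29.7 kcal/mol in electronic energy between the minima at the two ends of the path at B3LYP-D3(BJ)/def2-SVP in the gas phase.

Do the bonds change together or one after the other? Along the path the bonds change in one stage. C5-C8 reaches half of its change at 41% of the stretch of the path in which the bonds change, and S1-C7 reaches half of its change at 57% of that stretch. This step's reaction energy is better taken from ωB97M-V/def2-TZVP, which on the same geometries gives -40.3 kcal/mol.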